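Look at the structures as drawn: `C(=O)(O)c1c(=O)[nH]c([C@@H](c2ccccc2)OC(CC(C)C)=O)[c:1]c1OC[CH:4]=[CH2:8]>>c1ccc(cc1)[C@H](c1[c:1]2[CH2:8][CH:4]COc2c(c([nH]1)=O)C(O)=O)OC(CC(C)C)=O`. What sits next to C1, the ring carbon that carries the radical? On one side stands the ring carbon with the allyloxy group, and on the other the ring carbon bonded to a carbon that holds a phenyl group and the ester oxygen. The neighbour of the allyloxy carbon bears the carboxylic acid group. And C4 and C8? They are the two alkene carbons of the allyl group: C8 is the terminal methylene, and C4 is the inner carbon, joined to the ether oxygen through one methylene. Which bonds change? One bond forms, C8-C1, and none breaks. C8-C4 becomes a single bond, and in the product the radical stands on C4. The new ring runs through C1, C8, C4, the methylene, the oxygen and the ring carbon that carries that oxygen. The step is an attack of an aryl radical on an allyl group that makes a six-membered ring.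

Now, how long are the two bonds at the transition state? You find C8-C1 at 2.36 Å at the saddle, and beside it a C8-C4 distance of 1.34 Å at the transition state. For comparison, the calculation yields C8-C4 of length 1.32 Å at the reactant end of the path, a C8-C4 distance of 1.48 Å at the product end of the path and a C8-C1 distance of 1.51 Å at the path's end.

How high is the barrier? Gas-phase free energy (low modes treated after Grimme, 1 atm and 298 K) is meant, measured from the minimum at the start of the path. Energies and structures were produced by a neural network potential, OrbMol v2. For this ring closure you get a 5.9 kcal/mol barrier. And where does the step come out? The calculation returns a reaction energy of -39.4 kcal/mol from the first minimum to the last. The path began from one starting conformer. The potential mimics ωB97M-V/def2-TZVPD.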